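Let us put on the board what the forecaster could see, and what not. It had the two drawn structures, the list of bonds that change, and the question asked; it had no energy, no distance and no bond order from any calculation. We start from the same drawing. For the names, partner A is `[CH:2]#[N+:1][O-:9]`, which bears N1, C2 and O9, and partner B is `COC(=O)[C:3]#[C:5]C(F)(F)F`, which bears C3 and C5. In partner A the three labelled atoms stand in a row, C2 bearing a hydrogen, N1 with a formal positive charge, O9 with a formal negative one. In partner B the triple bond C3-C5 carries the ester group on C3 and the trifluoromethyl group on C5. The product `COC(=O)[c:3]1[cH:2][n:1][o:9][c:5]1C(F)(F)F` is a ring of five atoms as drawn. To get there, C2-C3 forms and O9-C5 forms.

Now the reasoning from the drawing alone. The forecaster reasoned that the two groups on the triple bond pull electron density out of it, and that the three-atom unit would supply the electrons. It reasoned that this match of polarity should bring the barrier down. It thought that the bending of the three-atom unit would keep the barrier from vanishing. The forecaster mistook the carbon end for the more nucleophilic terminus, which in a nitrile oxide is the oxygen, so the contact at C2-C3 was expected to be the tighter one. On that mistaken premise, the oxygen end was thought to be the weaker nucleophile, and it would have to reach the carbon that bears the trifluoromethyl group, so that distance was expected to stay longer. The forecaster argued that closing such a ring from these two partners should release a great deal of energy. From that it inferred that the saddle point would come early, with both new contacts still long.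

So much for the guessing; we turn to the optimised saddle point and go through it item by item. On the course of the path, the path runs in one stage, and the reacting atoms form a ring of five atoms at the transition state. We ask about the carbon-carbon contact. The optimised geometry has a C2-C3 distance of 2.21 Å at the transition state. The forecast of 2.20 Å for C2-C3 is 0.01 Å shorter than the calculated value and counts as a hit. Next to it on the board goes the oxygen end, where the calculation finds an O9-C5 distance of 2.35 Å. On this distance, the forecast of 2.45 Å for O9-C5 is 0.10 Å longer than the calculated value and counts as a hit.

How far have the bonds come at that point? A word on the measure before we write anything down: by bond order is meant the Wiberg bond order in the IAO basis, by charge the IAO charge, at B3LYP-D3(BJ)/def2-SVP. For the two new contacts, C2-C3 stands at 21% of its change in bond order at the transition state, and O9-C5 stands at 16% of its change in bond order. In the mean, the two forming bonds have made 18% of their change in bond order on average. As to where the saddle point lies on the path, the blind forecast that the transition state would be early holds: this is an early transition state.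

What remains is the height of the climb, and for that we need a convention: what follows is electronic energy at ωB97M-V/def2-TZVP on geometries from B3LYP-D3(BJ)/def2-SVP in the gas phase wherever nothing else is named, with each barrier counted from the complex of the two partners. The path ends with a reaction energy of -85.6 kcal/mol in electronic energy between the minima at the two ends of the path at ωB97M-V/def2-TZVP//B3LYP-D3(BJ)/def2-SVP in the gas phase. For the climb itself we write down a barrier in electronic energy above the complex of the two partners at ωB97M-V/def2-TZVP//B3LYP-D3(BJ)/def2-SVP in the gas phase that comes to 15.0 kcal/mol. Set against that number, the blind forecast of 9.5 kcal/mol for the barrier in electronic energy above the complex of the two partners at ωB97M-V/def2-TZVP//B3LYP-D3(BJ)/def2-SVP in the gas phase lies 5.5 kcal/mol under the calculated value.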